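I read the drawn structures before anything else. The reactants are `C#[C:3][C:7](N)=O` and `C[CH2:6][CH3:8]`. C3 is an alkyne carbon. It is bonded to C7, the carbonyl carbon of the amide group, which also carries the oxygen and the amino nitrogen. In the alkane, C6 is the middle carbon with a methyl group beside it, and C8 is a terminal carbon. H6 sits on C6. H8 sits on C8.

Now the bookkeeping. The products are `C[CH:6]=[CH2:8]`, `C#[CH:3]` and `N[CH:7]=O`. H6-C3 forms. H8-C7 forms. C6-H6 breaks, C8-H8 breaks and C7-C3 breaks. C6-C8 rises to a double bond. The reacting atoms form a ring of six atoms at the transition state.

What would one expect from the structures alone? The forecaster reasoned that three strong single bonds have to be given up, two of them plain alkane bonds to hydrogen. It thought that handing hydrogen to the two atoms of a single bond should be harder than handing it to a multiple bond. The forecaster expected a very high barrier for that reason. The forecaster pictured C3 pulling H6 toward itself as its bond to C7 stretches. It expected H6 to sit roughly between its two carbons, with both distances stretched by similar amounts. The forecaster argued that bond loss should outrun bond gain in so demanding a transition state, so it guessed that C6-H6 would be slightly further along than H6-C3.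

The energies are electronic energies at B3LYP-D3/TZVP in the gas phase, each side as the set optimised it, each molecule on its own: the energies and the saddle point come from the RGD1 data set, which assigned the saddle point to this reaction with a trained classifier and reports no path followed from it at a DFT level. Ours are the bond orders (Wiberg, IAO basis) and the IAO charges, at B3LYP-D3(BJ)/def2-SVP on the set's geometries.

I take the geometry of the ring as one picture. The optimised saddle point has 1.16 Å for H6-C3 and 1.50 Å for H8-C7 and 1.65 Å for C6-H6 and 1.25 Å for C8-H8 and 1.98 Å for C7-C3 at the transition state. For the new bond to the alkyne carbon, the forecast of 1.38 Å for H6-C3 is 0.22 Å longer than the calculated value. The forecast of 1.40 Å for C6-H6 is 0.25 Å shorter than the calculated value.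

How far has each hydrogen transfer come? On the H6 side, C6-H6 stands at 77% of its change in bond order, and H6-C3 stands at 76% of its change in bond order. Comparing that pair: the blind forecast that C6-H6 would be further along than H6-C3 at the transition state does not hold: C6-H6 and H6-C3 are about equally far along at the transition state. On the H8 side, C8-H8 stands at 38% of its change in bond order at the transition state, and H8-C7 stands at 35% of its change in bond order. Between the two sides, at the transition state, H8-C7 is less advanced than H6-C3. The carbon-carbon bond is next: C7-C3 stands at 60% of its change in bond order at the transition state. Where does the saddle point stand overall? This is a central transition state.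

Now the energies. The calculation finds an 86.5 kcal/mol barrier above the separate reactants. As to that height, the blind forecast of 100.0 kcal/mol for the barrier lies 13.5 kcal/mol over the calculated value. Setting the two sides against each other gives a reaction energy that comes to 26.2 kcal/mol. For the back reaction I note a reverse barrier of 60.4 kcal/mol above the separate products. A second calculation, at the more reliable ωB97M-V/def2-TZVP//B3LYP-D3(BJ)/def2-SVP and with each molecule at its lowest located minimum, gives this step a forward barrier of 96.7 kcal/mol.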